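Student: If I quote a barrier for this cycloaddition, how far does the number depend on the level I name?

Tutor: Start with the two molecules as drawn. In `Br[c:8]1[cH:5][cH:3]o[cH:2]1` a five-membered ring holds one oxygen, flanked by C2 and C3; the bromine sits on C8, next to C2, while C5 carries only hydrogen. In `C/[CH:7]=[CH:6]/C#N` the double bond C7-C6 bears a methyl group on C7 and a cyano group on C6. The product `C[C@@H:7]1[C@H:3]2O[C@H:2]([C:8](Br)=[CH:5]2)[C@H:6]1C#N` tells which bonds must change. C3-C7 forms and C2-C6 forms. C3-C5 drops to a single bond, C8-C2 drops to a single bond, and so does C7-C6. C5-C8 rises to a double bond and keeps the bromine. At the saddle point the reacting atoms form a ring of six atoms, and the approach is exo. That saddle point and the minima on both sides were optimised at B3LYP-D3(BJ)/def2-SVP; each further level is a single point on those geometries.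

What is open, then? How high is the barrier at the geometry's own level? What does each of the further levels give for it? And what energy does the reaction itself have at each of them?

A convention is needed before any value: barriers are counted from the separated molecules; unless something else is named they are given in electronic energy, in the gas phase, at B3LYP-D3(BJ)/def2-SVP.

For the barriers, on the geometries optimised at B3LYP-D3(BJ)/def2-SVP, the saddle point's and those of the minima on both sides, the barrier in electronic energy above the separated molecules in the gas phase comes to 18.0 kcal/mol at B3LYP-D3(BJ)/def2-SVP, 26.4 kcal/mol at B3LYP/6-31G(d), 21.5 kcal/mol at B3LYP-D3(BJ)/def2-TZVP, 21.2 kcal/mol at M06-2X/def2-TZVP, 19.8 kcal/mol at ωB97X-D/def2-SVP and 23.1 kcal/mol at ωB97X-D/def2-TZVP.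

Now the reaction energies, in the same order of levels. The geometry's own level gives a -9.0 kcal/mol reaction energy in electronic energy between the separate, relaxed molecules of the two sides at B3LYP-D3(BJ)/def2-SVP in the gas phase. Next stands a -2.2 kcal/mol reaction energy in electronic energy between the separate, relaxed molecules of the two sides at B3LYP/6-31G(d)//B3LYP-D3(BJ)/def2-SVP in the gas phase. Then comes a -4.9 kcal/mol reaction energy in electronic energy between the separate, relaxed molecules of the two sides at B3LYP-D3(BJ)/def2-TZVP//B3LYP-D3(BJ)/def2-SVP in the gas phase. The following single point yields a -10.4 kcal/mol reaction energy in electronic energy between the separate, relaxed molecules of the two sides at M06-2X/def2-TZVP//B3LYP-D3(BJ)/def2-SVP in the gas phase. The remaining two levels show a -14.9 kcal/mol reaction energy in electronic energy between the separate, relaxed molecules of the two sides at ωB97X-D/def2-SVP//B3LYP-D3(BJ)/def2-SVP in the gas phase and a -11.4 kcal/mol reaction energy in electronic energy between the separate, relaxed molecules of the two sides at ωB97X-D/def2-TZVP//B3LYP-D3(BJ)/def2-SVP in the gas phase.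

Finally the shifts of the barrier. Set against B3LYP-D3(BJ)/def2-SVP, B3LYP/6-31G(d)//B3LYP-D3(BJ)/def2-SVP raises the barrier, counted from the separated molecules, by 8.5 kcal/mol, both in electronic energy in the gas phase. Set against B3LYP-D3(BJ)/def2-SVP, B3LYP-D3(BJ)/def2-TZVP//B3LYP-D3(BJ)/def2-SVP raises the barrier, counted from the separated molecules, by 3.5 kcal/mol, both in electronic energy in the gas phase. Set against B3LYP-D3(BJ)/def2-SVP, M06-2X/def2-TZVP//B3LYP-D3(BJ)/def2-SVP raises the barrier, counted from the separated molecules, by 3.2 kcal/mol, both in electronic energy in the gas phase. Set against B3LYP-D3(BJ)/def2-SVP, ωB97X-D/def2-SVP//B3LYP-D3(BJ)/def2-SVP raises the barrier, counted from the separated molecules, by 1.8 kcal/mol, both in electronic energy in the gas phase. Set against B3LYP-D3(BJ)/def2-SVP, ωB97X-D/def2-TZVP//B3LYP-D3(BJ)/def2-SVP raises the barrier, counted from the separated molecules, by 5.1 kcal/mol, both in electronic energy in the gas phase.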